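`O=[C:7]=[CH:1]Br.BrC=[C:6]=[O:8]`

What did the forecaster have to go on? It had the two drawn molecules, the drawn product, the bonds that change, and the level and medium. It had no number from any calculation.

The structures say this much. Partner A is `O=C=CBr`, which bears C1 and C7, and partner B is `O=C=CBr`, which bears C6 and O8. The two molecules are the same compound, a ketene with one bromine on its terminal carbon, and they take different roles. The product `O=[C:7]1[O:8]/[C:6](=C\Br)[C@H:1]1Br` holds a four-membered ring. C1-C6 forms and C7-O8 forms, and nothing breaks.

How did the forecaster picture the event? The forecaster reasoned that C1 would be the attacking end of its molecule and C6 the attacked end of the other. It expected the carbon-carbon contact to go ahead, and it expected O8 to swing onto C7 only as the ring closes. The forecaster pictured a crossed approach of the two molecules, which it thought would keep the climb from becoming severe. It thought that the bromine on C1 would blunt the attack somewhat, so the climb should exceed that of the parent ketene. Since one new bond should be advanced and the other should trail, the forecaster concluded that the average would place the transition state midway.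

Where does the saddle point lie on the carbon-carbon side? The optimised structure has C1-C6 at 1.76 Å at the transition state, against C1-C6 at 1.50 Å at the product end of the path. For this distance, the blind forecast of 1.95 Å for C1-C6 at the transition state was 0.19 Å too long.

And on the carbon-oxygen side? Here the same structure shows C7-O8 at 2.61 Å, while the ring is finished with C7-O8 at 1.39 Å at the product end of the path. The blind forecast of 2.40 Å for C7-O8 at the transition state was 0.21 Å too short.

What moves at the saddle point? The structure has a single imaginary frequency of 303i cm-1. Within that motion, of the stretching of the two forming bonds in the imaginary mode, C1-C6 makes up 78%.

How far have the bonds come? A word on terms: by bond order is meant the Wiberg bond order in the IAO basis, by charge the IAO charge, at B3LYP-D3(BJ)/def2-SVP. In these terms C1-C6 has made 57% of its change in bond order at the transition state, and C7-O8 has made 9% of its change in bond order. The calculation adds that the two forming bonds have made 33% of their change in bond order on average. On the place of the saddle point along the path, the blind forecast that the transition state would be central does not hold: the transition state is early.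

Does charge pass between the molecules? In the calculation, partner A has given up 0.39 e of charge at the transition state. On O8 the analysis finds -0.27 e on O8 at the reactant end of the path and -0.47 e on O8 at the transition state.

What does the climb consist of? The convention comes before any energy: the level is ωB97M-V/def2-TZVP//B3LYP-D3(BJ)/def2-SVP in the gas phase and the energies are given in electronic energy, unless something else is named; a barrier is counted from the complex of the two partners. Counted from the free molecules, the 9.3 kcal/mol of electronic energy to distort partner A, the 19.9 kcal/mol of electronic energy to distort partner B and the electronic interaction energy of -17.1 kcal/mol between them add up to the barrier of 12.1 kcal/mol in electronic energy above the separated molecules at B3LYP-D3(BJ)/def2-SVP in the gas phase.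

How high is the barrier from the complex, which is what was asked? At the reference level the computed climb is a 17.2 kcal/mol barrier in electronic energy above the complex of the two partners at ωB97M-V/def2-TZVP//B3LYP-D3(BJ)/def2-SVP in the gas phase. Set against that value, the blind forecast of 25.0 kcal/mol for the barrier in electronic energy above the complex of the two partners at ωB97M-V/def2-TZVP//B3LYP-D3(BJ)/def2-SVP in the gas phase was 7.8 kcal/mol too high.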